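`C[C@@H]1C[C@:3]2(C)[N:6]=[N:9][C@H:8]1[N:4]=[N:2]2>>C[C@@H]1C[C:3](C)=[N:6][N:9]=[CH:8]1.[N:4]#[N:2]`

`C[C@:3]12C[C@H](Sc3ccccc3)[C@H:8]([N:9]=[N:6]1)[N:4]=[N:2]2>>C[C:3]1=[N:6][N:9]=[CH:8][C@@H](Sc2ccccc2)C1.[N:4]#[N:2]`

Taken from left to right as drawn, each of the two reactions is a retro-Diels-Alder loss of dinitrogen from the bridged adduct of an azine and an alkene or allene.

Same in both members: the labelled atoms C3, C8, N2, N4, N6 and N9, and every bond that changes among them. The methyl group on C3 is also common to both, and it is not the group that gets swapped. The left-hand side of each reaction is one molecule, a cage with C3 and C8 as bridgeheads. Three bridges of two atoms each join these carbons: N2 and N4 with a double bond between them, N6 and N9 with another, and a bridge of two carbons. The right-hand side of each reaction is two molecules, dinitrogen and a six-membered ring. N2 and N4 make up the dinitrogen, while N6 and N9 stay in the ring.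

Two bonds break, C3-N2 and N4-C8. No new pair of atoms is bonded on the right-hand side; the new bonds there are changes of order. C3-N6 rises to a double bond, and so does C8-N9. N2-N4 rises to a triple bond. N9-N6 drops to a single bond.

The one change between the members sits in the two-carbon bridge, on the carbon bonded to C8: a methyl group in the methyl member, a phenylthio group, attached through its sulfur, in the phenylthio member. That carbon has no label, and it stands next to C8 on both sides of the reaction. A methylene lies between it and C3, also on both sides.

The reaction energies compared are electronic ones, for the gas phase; the structures of reactants and products were optimised once, at B3LYP-D3(BJ)/def2-SVP, and both levels use them; one definition serves both members: right-hand side less left-hand side, taken between the separate, relaxed molecules of the two sides; lower means further towards the negative; at 1.0 kcal/mol or less apart, two reaction energies are too close to call.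

At M06-2X/def2-TZVP the reaction energy of the methyl member is -37.5 kcal/mol and that of the phenylthio member -40.4 kcal/mol; the difference comes to 2.9 kcal/mol, and the lower value belongs to the phenylthio member.

The methyl member has a reaction energy of -35.6 kcal/mol at ωB97M-V/def2-TZVP, the phenylthio member one of -37.9 kcal/mol, so that the phenylthio member lies 2.3 kcal/mol lower.

The difference, the phenylthio member's reaction energy less the methyl member's, is what a formal exchange would cost or give: the phenylthio member's reaction forwards together with the methyl member's backwards.

The shifts from M06-2X/def2-TZVP to ωB97M-V/def2-TZVP are +1.9 kcal/mol (the methyl member) and +2.5 kcal/mol (the phenylthio member); the difference was -2.9 kcal/mol and becomes -2.3 kcal/mol: a change of 0.6 kcal/mol.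

From 385 reactions of this class 416 pairs were formed and counted: the median sizes are 2.0 kcal/mol for the shift of a reaction energy and 0.2 kcal/mol for the change of a difference; in eight pairs out of ten the change stays at 0.3 kcal/mol or less; 201 pairs can be ranked at M06-2X/def2-TZVP, and at ωB97M-V/def2-TZVP the ranking is unchanged in 183, reversed in none and lost, as too close, in 18; this pair was itself counted for the class.

If a pair is a new one of this class, take the difference at ωB97M-V/def2-TZVP to be its value at M06-2X/def2-TZVP: within 0.3 kcal/mol of that value eight times out of ten; of the 201 ranked pairs the ranking survives in 183; single reaction energies are shifted at least twice as much, 2.0 kcal/mol against 0.2 kcal/mol in the median; the counts compare one setting with the other and give no verdict on either level.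

This pair's own difference changes by 0.6 kcal/mol between the two settings, outside the rule's 0.3 kcal/mol; and the phenylthio member keeps the lower reaction energy from M06-2X/def2-TZVP to ωB97M-V/def2-TZVP.

How often such an estimate holds was counted on some computed cases of the class; for further cases it may hold less often.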